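The forecaster could see the drawn structures, the bonds that change, and the method to be used. It could see no length, no energy and no bond order from the calculation itself.

What do the structures show? The reactant `N#Cc1ccc([C@@H:8]2[CH:9]=[CH:1][CH2:2][C:5](=O)[O:7]2)cc1` is a six-membered lactone. C8 carries the cyanophenyl group and is joined to the ring oxygen O7. C9 and C1 share the ring's double bond. C2 is a methylene group joined to the carbonyl carbon C5. The products are the aryl diene `N#Cc1ccc(/[CH:8]=[CH:9]\[CH:1]=[CH2:2])cc1` and carbon dioxide, `O=[C:5]=[O:7]`. To get there, C2-C5 breaks and C8-O7 breaks. The chain from C8 to C2 is left as a conjugated diene, and O7 stays with C5.

How would the two breaking bonds differ? The forecaster reasoned that C8 is benzylic, so that the aryl ring could spread whatever partial positive or radical character develops there. It thought that the cyano group would leave this help in place. The forecaster judged that the methylene end has no such support. It therefore expected the carbon-oxygen bond to be stretched further at the saddle point than the carbon-carbon bond, with both set at stretches that it thought usual for a cycloreversion.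

How high would the barrier be? The forecaster argued that the loss of a very stable small molecule should make the climb easier than in a plain hydrocarbon case. It reasoned that two sigma bonds would still have to be stretched before the new pi system is there. It expected the conjugation of the aryl diene and the entropy of fragmentation to bring the free energy barrier down further.

Where on the path would the saddle point lie? The forecaster pictured both bonds as partly broken and the new pi bonds as partly made, and so it guessed a central transition state.

Now the geometry. The carbon-carbon bond starts with C2-C5 measuring 1.52 Å at the reactant end of the path, and the optimised saddle point has C2-C5 measuring 1.78 Å at the transition state. On this distance, the forecast of 2.15 Å for C2-C5 came out 0.37 Å too long.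

The benzylic bond comes next. It sets out with C8-O7 measuring 1.44 Å at the reactant end of the path, and the saddle point shows C8-O7 measuring 2.23 Å at the transition state. The forecast of 2.25 Å for C8-O7 came out 0.02 Å too long, which counts as a hit.

How far has each bond come by a count of electrons? A word on the scheme: the bond orders are of Wiberg's kind, in the IAO basis and the charges are IAO charges, at B3LYP-D3(BJ)/def2-SVP. By this count, the bond order of C8-O7 at the transition state, 0.24, is smaller than that of C2-C5, 0.60. In terms of progress, C2-C5 has made 37% of its change in bond order at the transition state, whereas C8-O7 has made 74% of its change in bond order. Inside the carbon chain the calculation finds a bond order of 1.41 for C9-C8 and a bond order of 1.46 for C1-C9. As for the sequence, along the path C8-O7 changes before C2-C5, and along the path the bonds change in one stage.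

What does that make of the saddle point's place on the path? Over both bonds, the two breaking bonds have made 56% of their change in bond order on average at the transition state. Regarding the position, the blind forecast that the transition state would be central holds: the saddle point is central.

What does the step cost? The convention is this: barriers are counted from the reactant at its lowest located minimum; unless something else is named they are given in free energy (low modes after Grimme, 1 atm), in the gas phase, at ωB97M-V/def2-TZVP//B3LYP-D3(BJ)/def2-SVP. The whole step comes with a -14.6 kcal/mol reaction energy in free energy (low modes after Grimme, 1 atm) between the separate, relaxed molecules of the two sides at ωB97M-V/def2-TZVP//B3LYP-D3(BJ)/def2-SVP in the gas phase. The climb to the saddle point is a barrier in free energy (low modes after Grimme, 1 atm) above the reactant at its lowest located minimum at ωB97M-V/def2-TZVP//B3LYP-D3(BJ)/def2-SVP in the gas phase that comes to 43.6 kcal/mol. Against that figure, the blind forecast of 32.0 kcal/mol for the barrier in free energy (low modes after Grimme, 1 atm) above the reactant at its lowest located minimum at ωB97M-V/def2-TZVP//B3LYP-D3(BJ)/def2-SVP in the gas phase came out 11.6 kcal/mol too low.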